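The acetyl member: `CC(=O)[C:7]1=[CH:6][C@H:1](c2ccccc2)[O:4][C:9](=O)[CH2:2]1>>CC(=O)[C:7](/[CH:6]=[CH:1]/c1ccccc1)=[CH2:2].O=[C:9]=[O:4]`. The chloro member: `O=[C:9]1[CH2:2][C:7](Cl)=[CH:6][C@H:1](c2ccccc2)[O:4]1>>O=[C:9]=[O:4].Cl[C:7](=[CH2:2])/[CH:6]=[CH:1]/c1ccccc1`. Each of the two reactions drawn here, read from left to right, is a retro-hetero-Diels-Alder loss of carbon dioxide from a 3,6-dihydro-2-pyranone to a diene.

The single change between the two structures is the group on C7: an acetyl group in the acetyl member, a chlorine atom in the chloro member. Each reactant is a six-membered ring that contains one oxygen atom. Around the ring, C7 is double-bonded to C6, and C6 is bonded to C1, a stereocentre that carries a phenyl group and one hydrogen. C1 is bonded to the ring oxygen O4, O4 to the carbonyl carbon C9, C9 to the methylene carbon C2, and C2 back to C7. Both reactions break the same two bonds, C2-C9 and C1-O4, and no bond forms between atoms that are unbonded in the reactant. C9 departs with O4 and its carbonyl oxygen as carbon dioxide, and O4-C9 gains double-bond character. C2-C7 rises to a double bond, C6-C1 rises to a double bond, and C7-C6 drops to a single bond. Neither breaking bond ends at C7, the atom that bears the changed group; C7 is directly bonded to C2, an atom of the breaking C2-C9. Besides carbon dioxide, each reaction gives an open-chain diene, with a methylene end at C2, the acetyl or chloro group still on C7, and the phenyl group on C1.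

Each structure is optimised at B3LYP-D3(BJ)/def2-SVP, and the harmonic frequencies are computed on it at the same level; no lower barrier is named where the two lie within 1.0 kcal/mol; a barrier means, for both members, the height above the reactant at its lowest located minimum; all barriers here come from one level, B3LYP-D3(BJ)/def2-SVP, in the gas phase; to get the zero-point-corrected energy, the harmonic vibrations' zero-point energy is added to the electronic energy. In electronic energy, the acetyl member has a barrier of 31.3 kcal/mol and the chloro member one of 29.7 kcal/mol; the chloro member's is the lower by 1.6 kcal/mol. The barriers in the zero-point-corrected energy are 29.3 kcal/mol for the acetyl member and 27.6 kcal/mol for the chloro member; the gap is 1.7 kcal/mol, and the lower barrier is the chloro member's. The acetyl member's barrier moves by -2.0 kcal/mol from electronic energy to the zero-point-corrected energy, the chloro member's by -2.1 kcal/mol; the gap, the chloro member's barrier less the acetyl member's, goes from -1.6 kcal/mol to -1.7 kcal/mol: a move of 0.1 kcal/mol. Over 387 counted pairs, made of 306 reactions of this class, the median size of a barrier's move is 2.5 kcal/mol, that of a gap's move 0.1 kcal/mol; 0.4 kcal/mol or less holds for eight of ten gaps; 267 of the pairs have a gap that is called in electronic energy: in the zero-point-corrected energy the order is kept in 257 of these, turned round in none and too close to call in 10; this pair is among those counted. If a further pair of this class is in question, what the gap is in electronic energy serves as the estimate in the zero-point-corrected energy, and 0.4 kcal/mol is what eight of ten keep within; a single barrier is another matter: its median move, 2.5 kcal/mol, is at least twice the gap's, 0.1 kcal/mol; these numbers are on the change of the kind of energy alone, not on how true the harmonic treatment is. This pair's gap moves by 0.1 kcal/mol, within the 0.4 kcal/mol that eight of ten keep; the pair's order holds: the chloro member has the lower barrier in electronic energy and in the zero-point-corrected energy.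

How often such an estimate holds was counted on some computed cases of the class; for further cases it may hold less often.

Outside that comparison, on the same geometries, the more reliable ωB97M-V/def2-TZVP gives electronic barriers of 39.1 kcal/mol for the acetyl member and 37.0 kcal/mol for the chloro member.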